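Start with what the forecaster could see, and what stayed hidden. It had the drawn structures, the list of bonds that change, and the question. It had no energy, no length and no bond order from any calculation. You are in the same position for the next few minutes, so look at the drawing with me: `[CH2:2]=[CH2:1].[H]/N=C/[C:3](=O)[CH2:8]C>>[H]/N=C/[C:3](=O)[CH2:1][CH2:2][CH2:8]C`.

Who is who? To fix the names, partner A is `[H]/N=C/[C:3](=O)[CH2:8]C`, which bears C3 and C8, and partner B is `[CH2:2]=[CH2:1]`, which bears C1 and C2. Now read the drawing. C3 is the carbonyl carbon, and it carries an imine carbon on one side and the methylene carbon C8 on the other. The bond C8-C3 breaks. Two bonds form, namely C1-C3 and C2-C8. The two carbons of partner B end up between C3 and C8, so an ethyl chain on the acyl carbon is turned into a butyl chain. The reacting atoms make a ring of four atoms at the saddle point.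

What did the forecaster make of that? The forecaster pictured all four carbons changing partners in one pass, with the old bonds partly gone and the new ones only partly there. It reasoned that little bonding would be kept at the midpoint, so the barrier should be very large. The forecaster thought the carbonyl carbon would be electrophilic, so that C1 could build its bond to C3 ahead of the other end. The distance C1-C3 was therefore expected to be the shorter of the two forming contacts. The forecaster argued that the carbonyl and imine groups would bring the barrier down somewhat, while it thought that C8 would get no such help. It also reasoned that the exchange of a pi bond for a sigma bond should release energy and pull the saddle point toward the reactants, yet it judged that the amount of bond breaking would keep the transition state central.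

Now to the optimised saddle point, beginning with geometry. On the acyl side you find C1-C3 measuring 1.71 Å at the transition state. The forecast of 2.05 Å for C1-C3 was 0.34 Å too long. At the other end of partner B the structure has C2-C8 measuring 2.38 Å. For that contact, the forecast of 2.30 Å for C2-C8 was 0.08 Å too short, which counts as a hit. The bond that is given up appears as C8-C3 measuring 1.96 Å.

How far has each bond come? A word on definitions: the charges are IAO charges and the bond orders are of Wiberg's kind, in the IAO basis, at B3LYP-D3(BJ)/def2-SVP. By that count, C1-C3 has made 65% of its change in bond order at the transition state, and C2-C8 has made 21% of its change in bond order. For the breaking bond, C8-C3 has made 48% of its change in bond order. Put into one figure, on average the three forming and breaking bonds stand at 45% of their change in bond order. On where the saddle point lies, the blind forecast that the transition state would be central holds: the transition state is central.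

How high is the climb? The convention comes before the figure: unless something else is named, an energy here is an electronic energy at ωB97M-V/def2-TZVP on geometries from B3LYP-D3(BJ)/def2-SVP in the gas phase, and a barrier is counted from the separated molecules. The calculation arrives at a barrier in electronic energy above the separated molecules at ωB97M-V/def2-TZVP//B3LYP-D3(BJ)/def2-SVP in the gas phase that comes to 70.5 kcal/mol. Set against it, the blind forecast of 66.0 kcal/mol for the barrier in electronic energy above the separated molecules at ωB97M-V/def2-TZVP//B3LYP-D3(BJ)/def2-SVP in the gas phase was 4.5 kcal/mol too low.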